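`CC(=O)[C:1]#[N+:7][O-:3].COC(=O)[CH:5]=[CH2:9]`

The bonds of this cycloaddition change within a ring of five atoms, made up of C1, N7 and O3 of the one partner and C5 and C9 of the other. The three-atom partner is `CC(=O)[C:1]#[N+:7][O-:3]`, in which C1 carries an acetyl group, is drawn with a triple bond to N7, and N7 in turn holds the formally negative O3 while bearing the formal positive charge itself. The two-atom partner is `COC(=O)[CH:5]=[CH2:9]`, methyl acrylate, whose C5 bears the ester group and whose C9 is the methylene end. The product `COC(=O)[C@H:5]1[C:1](C(C)=O)=[N:7][O:3][CH2:9]1` contains a five-membered heterocycle in which the ester-bearing carbon is joined to the acetyl-bearing carbon and the methylene carbon to the oxygen.

Reading the drawn structures side by side gives the list of changes. C1-C5 forms and O3-C9 forms. C1-N7 drops to a double bond, and C5-C9 drops to a single bond. The nitrogen-oxygen link is drawn single on both sides of the arrow and is left aside here.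

Three questions remain open once the list is made. How high is the barrier? Where along the path does the transition state lie? In how many stages do the bonds change? The drawn structures settle none of them, and the discussion below limits itself to what the calculation shows for this single case.

Two conventions are needed. As to the first, bond orders are Wiberg bond orders in the IAO basis and charges are IAO charges. As to the second, energies are given in electronic energy at B3LYP-D3(BJ)/def2-SVP in the gas phase, unless something else is named, and a barrier is counted from the complex of the two partners.

The path is followed from the reactant end, and the place to look is the pair of gaps across which the two partners must join, from the acetyl-bearing carbon to the ester-bearing carbon and from the oxygen to the methylene end. At the top of the profile the state of these two contacts is the matter of interest: 35% into the stretch of the path in which the bonds change, the electronic energy at B3LYP-D3(BJ)/def2-SVP in the gas phase stands at 15.2 kcal/mol above the complex of the two partners; C1-C5 is 2.25 Å long (bond order 0.26), O3-C9 is 2.32 Å long (0.22). As to where the saddle point stands, in the calculation the transition state lies at 35% of the stretch of the path in which the bonds change. The optimised structures yield a barrier of 15.2 kcal/mol in electronic energy above the complex of the two partners at B3LYP-D3(BJ)/def2-SVP in the gas phase. A single-point refinement on the same geometries returns a barrier of 17.4 kcal/mol in electronic energy above the complex of the two partners at ωB97M-V/def2-TZVP//B3LYP-D3(BJ)/def2-SVP in the gas phase. On the position of the saddle point, judged by how far the bond changes have come, the transition state is early.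

The question of stages comes next, and here along the path the bonds change in one stage. For each new bond the calculation also locates the midpoint of its own change: C1-C5 reaches half of its change at 50% of the stretch of the path in which the bonds change, and O3-C9 reaches half of its change at 56% of that stretch. These two positions are all that is said here on that matter.

What remains is the product end of the path, where the things to inspect are the lengths of the two ring-closing contacts, their bond orders, and the energy relative to the starting complex: 98% into the stretch of the path in which the bonds change, the electronic energy at B3LYP-D3(BJ)/def2-SVP in the gas phase stands at 27.3 kcal/mol below the complex of the two partners; C1-C5 is 1.59 Å long (bond order 0.93), O3-C9 is 1.63 Å long (0.84).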